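The methyl member: `CC1(C)C[C@H:5]2[N:3]=[N:2][C@@H:7]1[CH:1]=[N:6]2>>CC1(C)C[CH:5]=[N:6][CH:1]=[CH:7]1.[N:2]#[N:3]`. The methylsulfonyl member: `C[C@@]1(S(C)(=O)=O)C[C@@H:5]2[N:3]=[N:2][C@H:7]1[CH:1]=[N:6]2>>C[C@@]1(S(C)(=O)=O)C[CH:5]=[N:6][CH:1]=[CH:7]1.[N:2]#[N:3]`.

One class holds both reactions shown: taken from left to right as drawn, either one is a retro-Diels-Alder loss of dinitrogen from the bridged adduct of an azine and an alkene or allene.

In the methyl member and the methylsulfonyl member alike, the left-hand side is one bridged bicyclic molecule with bridgeheads C5 and C7. Three bridges of two atoms each span them: N2 and N3; C1 and N6; and a pair of carbons, a methylene on C5 and a quaternary carbon on C7. The right-hand side of each holds two molecules: dinitrogen, made of N2 and N3, and a six-membered ring of C5, N6, C1, C7, the quaternary carbon and the methylene. The bonds C7-N2 and N3-C5 break. N2-N3 rises to a triple bond. C5-N6 rises to a double bond, as does C7-C1, and N6-C1 drops to a single bond. The one changed group stands on the quaternary carbon, which bears two methyl groups in the methyl member and one methyl group and one methylsulfonyl group, bound through sulfur, in the methylsulfonyl member. On both sides of each reaction, that carbon is bonded to C7, an atom whose bonds change, and the methylene lies between it and C5.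

Two reaction energies within 1.0 kcal/mol of each other are too close to call; otherwise the more negative one is named as the lower; what is compared throughout is the electronic reaction energy in the gas phase; for both members the reaction energy is taken between the separate, relaxed molecules of the two sides, right-hand side less left-hand side; reactants and products keep the structures optimised at B3LYP-D3(BJ)/def2-SVP, at whichever level their energy is computed.

Taken at M06-2X/def2-TZVP, the reaction energy is -35.9 kcal/mol in the methyl member's case and -38.9 kcal/mol in the methylsulfonyl member's: a difference of 3.0 kcal/mol, and the methylsulfonyl member lies lower.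

The methyl member has a reaction energy of -34.0 kcal/mol at ωB97M-V/def2-TZVP, the methylsulfonyl member one of -36.7 kcal/mol: a difference of 2.7 kcal/mol, and the methylsulfonyl member lies lower.

The methylsulfonyl member's reaction energy less the methyl member's equals the energy of an exchange on paper, in which the methylsulfonyl member's reaction runs forwards and the methyl member's backwards.

The methyl member's reaction energy shifts by +1.9 kcal/mol between M06-2X/def2-TZVP and ωB97M-V/def2-TZVP; the methylsulfonyl member's shifts by +2.2 kcal/mol: the difference goes from -3.0 kcal/mol to -2.7 kcal/mol, a change of 0.3 kcal/mol.

In this class, where 416 pairs of 385 reactions are counted, a pair's difference changes by a median of 0.2 kcal/mol, against 2.0 kcal/mol for a reaction energy alone, both as sizes; in eight pairs out of ten the change is 0.3 kcal/mol or less; ranking is possible at M06-2X/def2-TZVP for 201 pairs: at ωB97M-V/def2-TZVP the ranking comes out the same in 183, opposite in none, too close to call in 18; this pair is one of the pairs counted for the class.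

Looking ahead to the next pair of this class, estimate the difference at ωB97M-V/def2-TZVP by the one at M06-2X/def2-TZVP; eight times out of ten the two lie within 0.3 kcal/mol; the ranking is kept in 183 of 201 ranked pairs; a difference changes by 0.2 kcal/mol in the median, a reaction energy on its own shifts by 2.0 kcal/mol: at least twice as much; whether either level is right in itself, these counts do not say.

This pair: a change of 0.3 kcal/mol in the difference, within the 0.3 kcal/mol that covers eight pairs in ten; the methylsulfonyl member stays the lower member, at M06-2X/def2-TZVP and at ωB97M-V/def2-TZVP.

How often such an estimate holds was counted on some computed cases of the class; for further cases it may hold less often.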